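What does one need to know before trusting a picture of this step? To the forecaster the first thought was of a small ring that would open while a methyl group changes its partner. The forecaster reasoned that ring opening and the change of the cumulated group into an amide-like carbonyl should favour the step. It reasoned that an alkyl shift would be costly, because the migrating carbon should have to bridge two centres through weak partial bonds. The forecaster expected the barrier to be high for that reason, and it thought that ring opening and developing conjugation should keep it from being higher. Both breaking bonds were expected to be stretched but not gone. The forecaster judged that breaking and forming would be roughly balanced, so it expected a central transition state.

Now the structures themselves. The reactant is `C[C:6]1([N:3]=[C:9]=O)[NH:5][C:4]1(C)[CH3:7]`, a three-membered ring of C6, N5 and C4. C6 bears the isocyanate nitrogen N3, which is bonded to C9, and C4 bears the methyl carbon C7. The product is `[H]/[N:5]=[C:4](C)/[C:6](C)=[N:3]\[C:9](=O)[CH3:7]`, an open chain. Between the two pictures C7-C4 breaks, C6-N5 breaks and C7-C9 forms. In the drawings C9-N3 drops to a single bond, C6-N3 rises to a double bond and C4-N5 rises to a double bond. The reacting atoms C7, C4, C6, N3 and C9, with N5 beside them, form a ring of six atoms at the saddle point.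

How long are the three bonds at the saddle point? The calculation gives 1.98 Å for C7-C4 and 2.19 Å for C6-N5 and 2.19 Å for C7-C9 at the transition state. Lengths alone do not say what is left of a bond, and a second measure is needed: bond orders are Wiberg bond orders in the IAO basis and charges are IAO charges, at B3LYP-D3(BJ)/def2-SVP on the data set's geometries. On the two breaking bonds, the bond order of C6-N5 at the transition state, 0.23, is smaller than that of C7-C4, 0.53. For the forming bond the calculation gives a bond order of 0.30 for C7-C9 at the transition state. How far has each come between reactant and product? On the breaking pair: C7-C4 has made 48% of its change in bond order, and C6-N5 has made 78% of its change in bond order. On the forming bond: C7-C9 has made 31% of its change in bond order. By this measure breaking runs ahead of forming, where the forecaster had expected a rough balance. On the ring bond and the methyl bond to C4: C6-N5 is further along than C7-C4 at the transition state. Over all three, the three forming and breaking bonds have made 52% of their change in bond order on average at the transition state. What of the bonds that only change their order? The calculation gives a bond order of 1.41 for C9-N3, a bond order of 1.50 for C6-N3 and a bond order of 1.40 for C4-N5. Where does the charge sit on the methyl carbon and its new partner? The calculation finds C7 with a charge of -0.55 e and C9 with a charge of 0.51 e.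

How high is the saddle point? Before any energy, the convention must be stated: energies are given in electronic energy at B3LYP-D3/TZVP in the gas phase, unless something else is named, and a barrier is counted from the reactant as the data set optimised it on its own. The RGD1 data set reports no path followed from this saddle point at a DFT level; it assigned the saddle point to this reaction with a trained classifier; the energies, at B3LYP-D3/TZVP, are the set's own, and the bond orders and charges are ours, at B3LYP-D3(BJ)/def2-SVP on the set's geometries. The data set lists this step in the opposite direction: the side told here as the reactant is the one that it lists as the product, and the barrier told here is counted from the data set's own energies of the saddle point and of that side. With that said, the calculation gives a 76.9 kcal/mol barrier in electronic energy at B3LYP-D3/TZVP in the gas phase (above the reactant as the data set optimised it on its own). Between the two sides it gives a reaction energy of -6.2 kcal/mol in electronic energy at B3LYP-D3/TZVP in the gas phase (between the molecules of the two sides, each as the data set optimised it on its own). For the way back it gives a reverse barrier in electronic energy at B3LYP-D3/TZVP in the gas phase (above the product as the data set optimised it on its own) that comes to 83.2 kcal/mol.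

Item by item, then. On the methyl bond to C4: the blind forecast of 2.05 Å for C7-C4 at the transition state is 0.07 Å longer than the calculated value and counts as a hit. On the ring bond: the forecast of 2.15 Å for C6-N5 is 0.04 Å shorter than the calculated value and counts as a hit. On the look of the saddle point: the blind forecast that the transition state would be central holds: the saddle point is central. On the height: the blind forecast of 58.0 kcal/mol for the barrier in electronic energy at B3LYP-D3/TZVP in the gas phase (above the reactant as the data set optimised it on its own) lies 18.9 kcal/mol under the calculated value.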